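`O=S(=O)(c1ccccc1)/[CH:2]=[CH:3]/[CH:7]=[CH2:5].N#C[C:6]#[C:9]C#N>>N#C[C:6]1=[C:9](C#N)[C@H:2](S(=O)(=O)c2ccccc2)[CH:3]=[CH:7][CH2:5]1`

`C[Si](C)(C)O/[CH:2]=[CH:3]/[CH:7]=[CH2:5].N#C[C:6]#[C:9]C#N>>C[Si](C)(C)O[C@@H:2]1[CH:3]=[CH:7][CH2:5][C:6](C#N)=[C:9]1C#N`

The two reactions drawn here belong to one class: read from left to right, each is a Diels-Alder reaction with an alkyne as the dienophile.

Both reactions use the same alkyne and the same four-carbon diene chain. The alkyne is a triple bond, C6-C9, with a cyano group on each carbon. The diene chain runs C2, C3, C7, C5: a double bond between C2 and C3, a single bond from C3 to C7, and a double bond from C7 to the methylene end at C5. In the phenylsulfonyl member and the trimethylsiloxy member alike, two new bonds form: C5-C6 at one end of the chain and C2-C9 at the other. No atoms that are bonded at the start come apart. C3-C2 drops to a single bond, C5-C7 drops to a single bond, C7-C3 rises to a double bond, and C6-C9 drops to a double bond.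

The one thing that is changed is the group on C2. In the phenylsulfonyl member, C2 is bonded to the sulfur of the group, and that sulfur also holds two oxygens and a phenyl ring. In the trimethylsiloxy member, C2 is bonded to an oxygen, and that oxygen is bonded to a silicon carrying three methyl groups. In both members the group stands directly on a reacting atom, one that gains a new bond. Each product is a six-membered ring, running C2, C3, C7, C5, C6, C9. The cyano groups stay on C6 and C9, C5 is a ring methylene, and C2 bears a hydrogen and the changed group.

The level and the medium stay the same throughout: B3LYP-D3(BJ)/def2-SVP, in the gas phase; no lower barrier is named where the two lie within 1.0 kcal/mol; for either member a barrier is the height above the separated molecules; one set of geometries, from B3LYP-D3(BJ)/def2-SVP, serves both kinds of energy, and the harmonic frequencies come from there too; 298.15 K and 1 atm, ideal gas, are the conditions of the free energies; from two separated molecules a barrier in free energy also counts the free motion that is lost when the two move as one at the saddle point, which the electronic energy leaves out.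

In electronic energy, the phenylsulfonyl member has a barrier of 15.7 kcal/mol and the trimethylsiloxy member one of 3.3 kcal/mol: the trimethylsiloxy member has the lower barrier, by 12.4 kcal/mol.

In free energy the calculation gives 27.4 kcal/mol for the phenylsulfonyl member and 16.8 kcal/mol for the trimethylsiloxy member; between the two lies a gap of 10.6 kcal/mol, the trimethylsiloxy member being the lower.

With the change of the kind of energy the phenylsulfonyl member's barrier moves by +11.7 kcal/mol and the trimethylsiloxy member's by +13.5 kcal/mol; the gap, the trimethylsiloxy member's barrier less the phenylsulfonyl member's, goes from -12.4 kcal/mol to -10.6 kcal/mol: a move of 1.8 kcal/mol.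

Across 215 counted pairs of 239 reactions in this class, barriers move by 12.5 kcal/mol in the median, gaps by 0.4 kcal/mol, each taken without its sign; in eight of ten pairs the gap moves by 0.7 kcal/mol at most; where the gap is called in electronic energy, in 138 pairs, the order holds in free energy in 126, turns in none and is too close to call in 12; this pair is one of those counted.

As for a further pair of this class, the estimate of the gap in free energy is the gap in electronic energy, to within 0.7 kcal/mol in eight cases of ten; against a gap's 0.4 kcal/mol, a barrier's own median move is 12.5 kcal/mol: twice as much or more; these numbers leave aside how near the harmonic treatment comes to the truth.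

Worked on this pair: a move of 1.8 kcal/mol, beyond the allowance of 0.7 kcal/mol; the order of the two holds, with the trimethylsiloxy member the lower in electronic energy as in free energy.

How often such an estimate holds was counted on some computed cases of the class; for further cases it may hold less often.

Outside that comparison, on the same geometries, the more reliable ωB97M-V/def2-TZVP gives electronic barriers of 21.8 kcal/mol for the phenylsulfonyl member and 10.8 kcal/mol for the trimethylsiloxy member.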